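Two bonds have to be made in `N#CC[C:8]#[N+:4][S-:6].C1CC[C:9](=[O:3])C1>>N#CC[C:8]1=[N:4][S:6][C:9]2(CCCC2)[O:3]1`: C8-O3 and S6-C9. None has to break: O3-C9 drops to a single bond, and C8-N4 is drawn triple on the left and double on the right. The product holds a new five-membered ring. As drawn, from left to right, this step is a 1,3-dipolar cycloaddition of a nitrile sulfide to a carbonyl group.

What has to be known before anyone quotes a barrier for this step? Which kind of energy is meant, and from which zero is it counted? The reference has to be fixed before any figure: energies are given in electronic energy at ωB97M-V/def2-TZVP//B3LYP-D3(BJ)/def2-SVP in the gas phase, unless something else is named, and a barrier is counted from the separated molecules. On that footing the calculation finds a barrier of 4.6 kcal/mol in electronic energy above the separated molecules at ωB97M-V/def2-TZVP//B3LYP-D3(BJ)/def2-SVP in the gas phase.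

Is that the whole answer? Zero-point energy is the vibrational energy that a molecule retains even in its lowest state. With that term included, the step has a barrier of 5.7 kcal/mol in electronic energy with zero-point energy above the separated molecules at ωB97M-V/def2-TZVP//B3LYP-D3(BJ)/def2-SVP in the gas phase. Enthalpy brings a barrier of 5.2 kcal/mol in enthalpy above the separated molecules at ωB97M-V/def2-TZVP//B3LYP-D3(BJ)/def2-SVP in the gas phase. Free energy comes next, and its harmonic form yields a barrier of 18.1 kcal/mol in free energy (harmonic, 1 atm) above the separated molecules at ωB97M-V/def2-TZVP//B3LYP-D3(BJ)/def2-SVP in the gas phase. How much hangs on the low modes? Handled after Grimme, they give a barrier of 18.9 kcal/mol in free energy (low modes after Grimme, 1 atm) above the separated molecules at ωB97M-V/def2-TZVP//B3LYP-D3(BJ)/def2-SVP in the gas phase. And what of the standard state? The harmonic treatment now comes to a barrier of 16.2 kcal/mol in free energy (harmonic, 1 M) above the separated molecules at ωB97M-V/def2-TZVP//B3LYP-D3(BJ)/def2-SVP in the gas phase. With the low modes after Grimme again, the figure is a barrier of 17.0 kcal/mol in free energy (low modes after Grimme, 1 M) above the separated molecules at ωB97M-V/def2-TZVP//B3LYP-D3(BJ)/def2-SVP in the gas phase.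

Does the count change with the place where it begins? Recounted, the step has a barrier of 15.7 kcal/mol in electronic energy above the complex of the two partners at ωB97M-V/def2-TZVP//B3LYP-D3(BJ)/def2-SVP in the gas phase. The free-energy count from the same complex gives a barrier of 17.9 kcal/mol in free energy (harmonic, 1 M) above the complex of the two partners at ωB97M-V/def2-TZVP//B3LYP-D3(BJ)/def2-SVP in the gas phase. How far apart do the two zeros lie? Counted from the complex of the two partners the barrier in electronic energy at B3LYP-D3(BJ)/def2-SVP in the gas phase is 13.3 kcal/mol higher than counted from the separated molecules. One caution: in a basis of this size each partner borrows the other's basis functions once the two are close, which lowers the complex and the transition state by a few kcal/mol against the separated molecules (basis-set superposition).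

Where does the step lead? The path has a reaction energy in electronic energy between the minima at the two ends of the path at B3LYP-D3(BJ)/def2-SVP in the gas phase that comes to -22.3 kcal/mol. The step shows a reaction energy in electronic energy between the minima at the two ends of the path at ωB97M-V/def2-TZVP//B3LYP-D3(BJ)/def2-SVP in the gas phase that comes to -31.9 kcal/mol.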